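`C[N:1](C)[CH:3](C)[C-:8]=[NH2+:7]`

Let us draw the ring on the board. Three atoms carry the change, N1, C3 and C8, and at the transition state the reacting atoms form a ring of three atoms. The starting structure is `C[N:1](C)[CH:3](C)[C-:8]=[NH2+:7]`. In it N1 bears two methyl groups and is bonded to C3. C3 carries a methyl group, a hydrogen, and C8. C8 is drawn with a negative formal charge and a double bond to N7, which is drawn with two hydrogens and a positive formal charge.

The product is `C[N:1](C)/[C:8]([NH2:7])=[CH:3]/C`. Now the dimethylamino nitrogen N1 sits on C8, and N7 is a plain amino group on the same carbon. We read the bookkeeping off the two drawings. N1-C8 forms. N1-C3 breaks. C8-N7 drops to a single bond, and C8-C3 rises to a double bond. So the amino group walks from one carbon to its neighbour, and the formal charges are gone in the product.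

What do we want to know? Where do N1, C3 and C8 stand at the start of the stretch in which the bonds change? Where on that stretch does the transition state lie? Which of the two bonds to N1 has come further there? And how high is the climb?

We need two conventions on the board. In what follows, by bond order is meant the Wiberg bond order in the IAO basis. Also, energies are given in electronic energy at B3LYP-D3(BJ)/def2-SVP in the gas phase, unless something else is named, and a barrier is counted from the minimum at the reactant end of the path.

We begin at the reactant end and look at the two distances from N1, the one to C8 and the one to C3. In the calculation, at 1% of the stretch of the path in which the bonds change the electronic energy at B3LYP-D3(BJ)/def2-SVP in the gas phase is 6.2 kcal/mol above the minimum at the reactant end of the path, with N1-C8 at 2.30 Å (bond order 0.13), N1-C3 at 1.47 Å (0.96).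

Next we walk along to the top of the profile and look at the same two contacts again. As for its place, the transition state lies at 76% of the stretch of the path in which the bonds change. There, at 76% of the stretch of the path in which the bonds change the electronic energy at B3LYP-D3(BJ)/def2-SVP in the gas phase is 38.4 kcal/mol above the minimum at the reactant end of the path, with N1-C8 at 1.57 Å (bond order 0.79), N1-C3 at 1.85 Å (0.54).

How do the two bonds to N1 compare at that point? The computed bond orders say that at the transition state, N1-C3 is less advanced than N1-C8. For each bond we can also mark one place on the stretch: N1-C8 is half changed at 59% of the stretch of the path in which the bonds change, and N1-C3 is half changed at 76% of that stretch.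

How do we class this saddle point, and does the path pause anywhere on the way? On the first count, judged by how far the bond changes have come, the transition state is late. On the second, the path runs in one stage.

That leaves the height. For this migration of N1 the path itself has a barrier in electronic energy above the minimum at the reactant end of the path at B3LYP-D3(BJ)/def2-SVP in the gas phase that comes to 38.4 kcal/mol. A single-point energy on the same geometries yields a barrier in electronic energy above the minimum at the reactant end of the path at ωB97M-V/def2-TZVP//B3LYP-D3(BJ)/def2-SVP in the gas phase that comes to 42.0 kcal/mol.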